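Which bonds have to be made and broken in the step `C1[CH:5]=[CH:4][CH:1]=[CH:2]1.C1CC[C:8](=[S:6])C1>>C1CC[C:8]2(C1)[C@@H:5]1C[C@@H:2]([CH:1]=[CH:4]1)[S:6]2`, and what stands on each side of it?

The step drawn here, read from left to right, is a hetero-Diels-Alder reaction of a diene with a thiocarbonyl compound.

The new bonds are C5-C8 and C2-S6. No atom parts from another, and what is lost is double-bond character. C8-S6 drops to a single bond, C5-C4 drops to a single bond and C1-C2 drops to a single bond, while C4-C1 rises to a double bond.

The left side holds two molecules. Cyclopentadiene is a five-membered carbon ring whose diene ends are C5 and C2, each bearing one hydrogen, with a methylene carbon closing the ring between them. Cyclopentanethione is a saturated five-membered carbon ring in which C8 bears no hydrogen and carries S6 as its thiocarbonyl sulfur.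

The right side holds one molecule, a bridged bicycle. Its six-membered ring runs through C5, C4, C1, C2, S6 and C8, and the methylene carbon of the former diene bridges C5 and C2. S6 is now a ring sulfide sulfur between C8 and C2. C5 and C2 are stereocentres in the product, and C8 is a spiro centre shared with the saturated ring.

A reaction energy here is the product side's energy less the reactant side's, taken between the separate, relaxed molecules of the two sides; the geometries, the harmonic frequencies and the energies all come from one level, B3LYP-D3(BJ)/def2-SVP in the gas phase; throughout this class two molecules become one; the free energies refer to 298.15 K and to ideal gases at 1 atm each; by the entropy term is meant minus the temperature times the step's change of entropy: plus where entropy falls, minus where it rises. This step's reaction energy: -25.1 kcal/mol in electronic energy, -7.5 kcal/mol in free energy; the correction is +17.6 kcal/mol. +14.2 kcal/mol is the entropy term by itself: two freely moving molecules have become one, which trades translation and rotation for vibration; the rest of the correction, +3.4 kcal/mol, is zero-point energy and thermal enthalpy. Over 30,148 computed steps of every class in which two molecules become one (up to 28 non-hydrogen atoms), the corrections centre on a median of +18.1 kcal/mol, with four in five between +16.0 kcal/mol and +19.8 kcal/mol; a step of an unknown class can go by the rule by the count of molecules: add 18.1 kcal/mol to its electronic reaction energy, with a margin of 2.1 kcal/mol. The margin is too narrow for some kinds of joining, though, whose correction is only about 15 kcal/mol. In this class by itself 160 steps are counted: a median correction of +17.9 kcal/mol, with four in five from +16.9 kcal/mol to +18.9 kcal/mol; the step told here stands inside that range. Knowing the class sharpens the estimate: add 17.9 kcal/mol to the electronic reaction energy of a further step to reach the one in free energy, margin 1.0 kcal/mol, and at least four in five of the counted corrections lie that near the median; it is the correction's spread that the margin measures: how accurate the reaction energy is at this level is another matter. Here the rule by the count of molecules yields -7.0 kcal/mol and the calculation -7.5 kcal/mol: a gap of 0.5 kcal/mol, inside that rule's margin of 2.1 kcal/mol. The class's rule on this step: -25.1 kcal/mol plus 17.9 kcal/mol gives -7.2 kcal/mol, which lies 0.3 kcal/mol from the computed -7.5 kcal/mol, inside the class's margin of 1.0 kcal/mol; on this step the class's rule is the closer of the two.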